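Look at the two sides of the step as drawn: `N#Cc1ccc(/[N:6]=[CH:4]/[CH:8]=[N+:1]=[N-:5])cc1>>N#Cc1ccc(-[n:6]2[cH:4][cH:8][n:1][n:5]2)cc1`. The step drawn here, read from left to right, is a ring closure of an alpha-diazoimine to a 1,2,3-triazole. What sits on the reacting atoms on the left? N6 is the imine nitrogen, and it carries a benzene ring with a cyano group para to it. C4, the imine carbon, bears one hydrogen. C8 bears one hydrogen as well, and it is the carbon of the diazo group. In that group N1 is the central nitrogen, with the formal positive charge, and N5 is the terminal nitrogen, with the formal negative charge. How far apart are the two atoms that meet? On the left, three atoms lie between them in the chain: C4, C8 and N1.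

And the right-hand side? You have one molecule there as well, an isomer of the one on the left, and it has no formal charges. Its new ring has five members, two carbons and three nitrogens. Which bond is new? N6-N5 forms and closes that ring. Which bond is gone? None: every pair of atoms joined on the left is still joined on the right. What differs in the drawing is where the double bonds stand: N6-C4 and C8-N1 each drop to a single bond, and C4-C8 rises to a double bond.

Both reaction energies are taken between the minima at the two ends of the path, the reactant side's energy being taken off the product side's; a single level serves throughout, B3LYP-D3(BJ)/def2-SVP in the gas phase, for geometries and harmonic frequencies too; the class is one in which one molecule becomes another; each species counts as an ideal gas at 1 atm, 298.15 K. The correction of this step is +3.2 kcal/mol: its reaction energy is -16.2 kcal/mol in electronic energy and -13.0 kcal/mol in free energy. +1.8 kcal/mol is the entropy term by itself: with the count of molecules unchanged, translation carries over and rotation nearly so; the rest of the correction, +1.4 kcal/mol, is zero-point energy and thermal enthalpy. Class aside, over 550 computed steps in which one molecule becomes another, none larger than 23 non-hydrogen atoms, +0.7 kcal/mol is the median correction, and from -1.8 kcal/mol to +3.6 kcal/mol lie four in five; a step of an unknown class can go by this: add 0.7 kcal/mol to its electronic reaction energy, give or take 2.9 kcal/mol. +3.4 kcal/mol is the median correction of 38 counted steps of this one class; four in five of them lie from +2.9 kcal/mol to +3.9 kcal/mol; this step's own correction lies inside that range. The finer rule puts the reaction energy in free energy of a further step of the class at its electronic reaction energy plus 3.4 kcal/mol, margin 0.5 kcal/mol (how far that range reaches from its median); what the margin covers is the correction's spread, not the error of a reaction energy. For this step the count of molecules alone leads to -15.5 kcal/mol, the calculation to -13.0 kcal/mol: a gap of 2.5 kcal/mol, inside the count's margin of 2.9 kcal/mol. The class's rule on this step: -16.2 kcal/mol plus 3.4 kcal/mol gives -12.8 kcal/mol, 0.2 kcal/mol from the computed -13.0 kcal/mol, inside the class's margin of 0.5 kcal/mol; the nearer estimate is the class's.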